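`C[B:7](C)[C@H:6]1[CH:8]=[CH:1][CH:9]=[CH:4]1`

A: A five-membered carbon ring carries a dimethylboryl group on C6, and C8 and C4 are the ring neighbours of that carbon. The step as drawn is `C[B:7](C)[C@H:6]1[CH:8]=[CH:1][CH:9]=[CH:4]1>>C[B:7](C)[C@@H:8]1[CH:6]=[CH:4][CH:9]=[CH:1]1`.

B: What sits on C8 and C4?

A: One hydrogen each, and each is joined to the next ring carbon by a double bond: C8 to C1, C4 to C9. C6 carries one hydrogen beside the boron.

B: And what must change?

A: B7-C8 forms and B7-C6 breaks. C6-C4 rises to a double bond, and so does C1-C9. C8-C1 drops to a single bond, and so does C9-C4.

B: What kind of step is that?

A: As drawn, from left to right, this step is a [1,5]-sigmatropic shift of a boryl group around a cyclopentadiene ring. The molecules on the two sides of this step are the same, though atoms have changed places: the step is degenerate.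

B: What would one expect from the structures alone?

A: The forecaster reasoned that the empty p orbital on boron would bridge C6 and C8. It pictured the ring carrying the charge during that bridging. The forecaster concluded that this should ease the shift. It reasoned that the boryl group would land on an equivalent ring carbon, so the two ends should lie at the same energy.

B: How high is the climb?

A: Unless something else is named, an energy here is an electronic energy at ωB97M-V/def2-TZVP on geometries from B3LYP-D3(BJ)/def2-SVP in the gas phase, and a barrier is counted from the reactant at its lowest located minimum. The calculation gives a 3.4 kcal/mol barrier in electronic energy above the reactant at its lowest located minimum at ωB97M-V/def2-TZVP//B3LYP-D3(BJ)/def2-SVP in the gas phase. The blind forecast of 10.0 kcal/mol for the barrier in electronic energy above the reactant at its lowest located minimum at ωB97M-V/def2-TZVP//B3LYP-D3(BJ)/def2-SVP in the gas phase was 6.6 kcal/mol too high.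

B: Now the other kinds of energy. What is zero-point energy?

A: It is the vibrational energy that a molecule keeps even in its lowest state. Including it gives a 3.4 kcal/mol barrier in electronic energy with zero-point energy above the reactant at its lowest located minimum at ωB97M-V/def2-TZVP//B3LYP-D3(BJ)/def2-SVP in the gas phase.

B: Enthalpy?

A: That count comes to a 2.8 kcal/mol barrier in enthalpy above the reactant at its lowest located minimum at ωB97M-V/def2-TZVP//B3LYP-D3(BJ)/def2-SVP in the gas phase.

B: Free energy?

A: The harmonic treatment yields a 4.5 kcal/mol barrier in free energy (harmonic, 1 atm) above the reactant at its lowest located minimum at ωB97M-V/def2-TZVP//B3LYP-D3(BJ)/def2-SVP in the gas phase.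

B: And with the low modes treated after Grimme?

A: That treatment leaves a 4.1 kcal/mol barrier in free energy (low modes after Grimme, 1 atm) above the reactant at its lowest located minimum at ωB97M-V/def2-TZVP//B3LYP-D3(BJ)/def2-SVP in the gas phase.

B: What of the standard state?

A: The harmonic treatment at the other standard state stands at a 4.5 kcal/mol barrier in free energy (harmonic, 1 M) above the reactant at its lowest located minimum at ωB97M-V/def2-TZVP//B3LYP-D3(BJ)/def2-SVP in the gas phase. The Grimme treatment there has a 4.1 kcal/mol barrier in free energy (low modes after Grimme, 1 M) above the reactant at its lowest located minimum at ωB97M-V/def2-TZVP//B3LYP-D3(BJ)/def2-SVP in the gas phase.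

B: And if the count starts at the minimum at the reactant end of the path?

A: Then the path shows a 3.4 kcal/mol barrier in electronic energy above the minimum at the reactant end of the path at ωB97M-V/def2-TZVP//B3LYP-D3(BJ)/def2-SVP in the gas phase.

B: Where does the step lead?

A: The step ends with a 0.0 kcal/mol reaction energy in electronic energy between the minima at the two ends of the path at ωB97M-V/def2-TZVP//B3LYP-D3(BJ)/def2-SVP in the gas phase. The calculation also holds a 0.0 kcal/mol reaction energy in electronic energy between the minima at the two ends of the path at B3LYP-D3(BJ)/def2-SVP in the gas phase. The two sides have a 0.0 kcal/mol reaction energy in electronic energy between the separate, relaxed molecules of the two sides at ωB97M-V/def2-TZVP//B3LYP-D3(BJ)/def2-SVP in the gas phase. The blind forecast of 0.0 kcal/mol for the reaction energy in electronic energy between the separate, relaxed molecules of the two sides at ωB97M-V/def2-TZVP//B3LYP-D3(BJ)/def2-SVP in the gas phase was exactly right, which counts as a hit.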